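The bonds to make and to break can be read straight from the drawn reaction: `C[C:3]#[N+:1][CH2-:5].C/[CH:6]=[CH:4]/C=O>>C[C:3]1=[N:1][CH2:5][C@@H:4](C=O)[C@@H:6]1C`. The step drawn here, read from left to right, is a 1,3-dipolar cycloaddition of a nitrile ylide to an alkene. Two bonds have to be made, C3-C6 and C5-C4, and nothing has to be broken outright: no atom leaves either molecule. C6-C4 drops to a single bond. C5 and N1 are joined by a single bond as drawn on both sides of the arrow.

The ylide is a short chain of four heavy atoms. C3 carries a methyl group and is drawn with a triple bond to N1, which bears the formal positive charge. N1 also holds C5, a methylene end that bears the formal negative charge. The molecule as a whole is neutral.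

The other partner is crotonaldehyde. Its double bond runs between C6, which carries a methyl group and one hydrogen, and C4, which carries a formyl group and one hydrogen. The methyl and formyl groups are drawn trans across that double bond.

The labels fix how the ends pair up: the methylene end C5 bonds to C4, the carbon bearing the formyl group, and C3 bonds to C6, the carbon bearing the methyl group.

The product is a neutral five-membered ring built from C3, N1, C5, C4 and C6, with its one ring double bond running from C3 to N1 and no formal charges left. C4 and C6 are new stereocentres, each drawn with a defined configuration.

Gas phase, electronic energies, barriers from the complex of the two partners; the geometries come from B3LYP-D3(BJ)/def2-SVP. At B3LYP-D3(BJ)/def2-SVP the saddle point lies 1.5 kcal/mol below the separated molecules and above the complex to which they first bind, 5.6 kcal/mol below them: the barriers here count from that complex. One caution: in a basis of this size each partner borrows the other's basis functions once the two are close, which lowers the complex and the transition state by a few kcal/mol against the separated molecules (basis-set superposition). +2.1 kcal/mol: by so much this step's barrier moves from B3LYP-D3(BJ)/def2-SVP, 4.1 kcal/mol, to ωB97M-V/def2-TZVP, 6.2 kcal/mol. The class's own record, 193 steps computed alike: a median move of +1.3 kcal/mol, eight of ten from +0.5 kcal/mol to +1.9 kcal/mol: this step lies over the upper end of that span. For a next step of this class computed alike: add the class's median to the barrier at B3LYP-D3(BJ)/def2-SVP and allow for 0.8 kcal/mol: in eight of ten or more of these steps the sum lay that near the barrier at ωB97M-V/def2-TZVP. On this step itself 4.1 kcal/mol with the median added gives 5.4 kcal/mol, 0.8 kcal/mol from the 6.2 kcal/mol at ωB97M-V/def2-TZVP: within that allowance; the allowance is the longer of the span's two sides, so a step beyond the span's nearer end can still lie within the allowance; with nothing added the two barriers lie 2.1 kcal/mol apart; this step is itself among the 193 steps counted.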